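A: Start at the reactant end, with every bond still as drawn: `O=C(C(F)(F)F)/[CH:5]=[CH:1]/[O:4][CH2:7][CH:9]=[CH2:2]`. O4 links two pieces. One is the allyl chain C7, C9, C2. The other is the vinyl unit C1 and C5, and C5 carries the trifluoroacetyl group.

B: And the product?

A: `O=C(C(F)(F)F)[C@@H:5]([CH2:2][CH:9]=[CH2:7])[CH:1]=[O:4]`. C5-C2 forms and O4-C7 breaks. C1-O4 rises to a double bond, which gives the aldehyde, and C5-C1 drops to a single bond. In the allyl part, C7-C9 rises to a double bond and C9-C2 drops to a single bond.

B: So the six atoms O4, C1, C5, C2, C9 and C7 take part. What ring do they make at the transition state?

A: A ring of six atoms, chair, with the trifluoroacetyl carbonyl s-cis to the reacting C5-C1 double bond.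

B: Then my questions. Where on the path does the transition state lie? How high is it? And do the new bond and the breaking bond change together or one after the other?

A: Two conventions are needed for that. For the energies, the level is B3LYP-D3(BJ)/def2-SVP in the gas phase and the energies are given in electronic energy, unless something else is named; a barrier is counted from the minimum at the reactant end of the path. For the bonds, bond orders are Wiberg bond orders in the IAO basis and charges are IAO charges.

B: Good. Take me to the top of the path, and tell me what to look at there.

A: Look at the two ends of the ring: the gap between C5 and C2, and the link from O4 to C7. In the calculation, 41% into the stretch of the path in which the bonds change, the electronic energy at B3LYP-D3(BJ)/def2-SVP in the gas phase stands at 27.7 kcal/mol above the minimum at the reactant end of the path; C5-C2 is 2.40 Å long (bond order 0.26), O4-C7 is 1.99 Å long (0.37).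

B: Is that point the saddle point itself?

A: Yes, the transition state lies at 41% of the stretch of the path in which the bonds change.

B: That gives the height as well?

A: The climb comes out as a 27.7 kcal/mol barrier in electronic energy above the minimum at the reactant end of the path at B3LYP-D3(BJ)/def2-SVP in the gas phase. A single-point energy on the same geometry gives a 33.2 kcal/mol barrier in electronic energy above the minimum at the reactant end of the path at ωB97M-V/def2-TZVP//B3LYP-D3(BJ)/def2-SVP in the gas phase.

B: Now move on toward the product end. What is there to watch?

A: The same two contacts again, and the energy that goes with them. Computed close to the end of the stretch, 97% into the stretch of the path in which the bonds change, the electronic energy at B3LYP-D3(BJ)/def2-SVP in the gas phase stands at 4.1 kcal/mol above the minimum at the reactant end of the path; C5-C2 is 1.69 Å long (bond order 0.86), O4-C7 is 2.48 Å long (0.03).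

B: That leaves my question on the sequence of the two bonds. How many stages does the path have?

A: Along the path the bonds change in one stage.

B: And within it, which of the two bonds comes second?

A: As for the sequence, along the path C5-C2 lags behind O4-C7.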